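What does it cost to turn this open chain into a ring? The step as drawn is `CC(=O)OC[C:2]#[N+:3][CH-:4][C:1](C1CC1)=[O:7]>>CC(=O)OC[c:2]1[n:3][cH:4][c:1](C2CC2)[o:7]1`. The step drawn here, read from left to right, is a ring closure of a C-acyl nitrile ylide to an oxazole.

Start with the left side. C2 is triple-bonded to N3, which carries the formal plus charge. Next along, C4 carries the formal minus charge and is joined to the carbonyl carbon C1. C2 bears a methylene with the ester group on it, and C1 bears a three-membered carbon ring. On the right, C2, N3, C4, C1 and O7 make a five-membered ring. The one new bond is C2-O7, which closes that ring, and no bond breaks as drawn. In the drawing, C1-O7 drops to a single bond, C4-C1 rises to a double bond, and C2-N3 goes from triple to double.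

By bond order is meant the Wiberg bond order in the IAO basis, by charge the IAO charge, at B3LYP-D3(BJ)/def2-SVP. Three things are worth asking before any talk of cost. How far apart are C2 and O7 at the top of the climb? How much of the bond reshuffling is done there? Which of those two atoms changes its charge on the way up?

The optimised transition state has C2-O7 at 2.39 Å at the transition state, and the finished ring has C2-O7 at 1.37 Å at the product end of the path. C2-O7 stands at 13% of its change in bond order at the transition state. Around the ring, the calculation has C1-O7 with a bond order of 1.63, C4-C1 with a bond order of 1.16 and C2-N3 with a bond order of 2.06. The saddle point is early.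

Now the charges. For the oxygen, the calculation sets -0.46 e on O7 at the reactant end of the path beside -0.47 e on O7 at the transition state. The carbon it attacks shows 0.03 e on C2 at the reactant end of the path beside 0.11 e on C2 at the transition state.

That leaves the cost. Unless something else is named, barriers are counted from the minimum at the reactant end of the path and given in electronic energy, in the gas phase, at M06-2X/def2-TZVP//B3LYP-D3(BJ)/def2-SVP. Closing the ring takes a 4.6 kcal/mol barrier in electronic energy above the minimum at the reactant end of the path at M06-2X/def2-TZVP//B3LYP-D3(BJ)/def2-SVP in the gas phase. The step ends with a reaction energy that comes to -41.1 kcal/mol in electronic energy between the minima at the two ends of the path at M06-2X/def2-TZVP//B3LYP-D3(BJ)/def2-SVP in the gas phase.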